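How high is the climb in this step, and how does it run: `N#Cc1cccc([C:4]2=[CH:8][C@H:3]3CC[C@@H:7]2[C:6]3=[O:5])c1>>N#Cc1cccc([C:4]2=[CH:7]CC[CH:3]=[CH:8]2)c1.[C-:6]#[O+:5]`?

Let us take the drawing first. C4 carries the cyanophenyl group and stands in a double bond to C8, which carries one hydrogen. C3 is joined to C8, C7 is joined to C4, and two methylene groups link C3 to C7. The carbonyl carbon C6, double-bonded to O5, bridges C3 and C7. The ring without the bridge has six members. As drawn, C3-C6 and C7-C6 break, and C6 leaves with O5 as carbon monoxide. C3-C8 rises to a double bond, C4-C7 rises to a double bond, C6-O5 rises to a triple bond, and C8-C4 drops to a single bond.

As drawn, from left to right, this step is a cheletropic loss of carbon monoxide from a cyclic ketone to a diene.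

Now, what would one expect from these structures alone? The forecaster reasoned that forming carbon monoxide and a conjugated diene should hold the barrier down. It argued that a deficiency at C3 should spread to C4 with its aryl ring, while one at C7 should reach only C8 with its hydrogen. The forecaster concluded that C3-C6 should loosen before C7-C6. The forecaster judged that the new pi bonds must partly develop on the way, so that the transition state should stand central. The forecaster pictured both bonds breaking in one event through a single transition state.

Before we go to the path, one convention for the energies: unless something else is named, an energy here is an electronic energy at B3LYP-D3(BJ)/def2-SVP in the gas phase, and a barrier is counted from the minimum at the reactant end of the path. One more for the bonds: by bond order is meant the Wiberg bond order in the IAO basis.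

Where does the transition state lie? The transition state comes at 50% of the stretch of the path in which the bonds change. Look there at C3-C6 and C7-C6: 50% into the stretch of the path in which the bonds change, the electronic energy at B3LYP-D3(BJ)/def2-SVP in the gas phase stands at 34.3 kcal/mol above the minimum at the reactant end of the path; C3-C6 is 2.18 Å long (bond order 0.35), C7-C6 is 2.03 Å long (0.44). The climb in the calculation comes to a barrier of 34.3 kcal/mol in electronic energy above the minimum at the reactant end of the path at B3LYP-D3(BJ)/def2-SVP in the gas phase. Beside it stands a barrier of 37.4 kcal/mol in electronic energy above the minimum at the reactant end of the path at ωB97M-V/def2-TZVP//B3LYP-D3(BJ)/def2-SVP in the gas phase.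

For the height, the blind forecast of 18.0 kcal/mol for the barrier in electronic energy above the minimum at the reactant end of the path at B3LYP-D3(BJ)/def2-SVP in the gas phase lies 16.3 kcal/mol under the calculated value. The blind forecast that the transition state would be central holds: judged by how far the bond changes have come, the transition state is central. On the shape of the path, the forecast that the path would run in one stage holds: the path runs in one stage.

How do C3-C6 and C7-C6 stand to each other along the path? C3-C6 is half changed at 41% of the stretch of the path in which the bonds change, and C7-C6 is half changed at 48% of that stretch. The blind forecast that C3-C6 would change before C7-C6 along the path has the numbers leaning its way: they put C3-C6 ahead, though not by enough on every measure for a firm call.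

Then look again at C3-C6 and C7-C6: 100% into the stretch of the path in which the bonds change, the electronic energy at B3LYP-D3(BJ)/def2-SVP in the gas phase stands at 18.2 kcal/mol above the minimum at the reactant end of the path; C3-C6 is 2.70 Å long (bond order 0.04), C7-C6 is 2.61 Å long (0.06).

The point at 100% of that stretch is not the path's end: its energy stands 10.1 kcal/mol above the minimum at the product end of the path. The calculation finds a reaction energy of 8.1 kcal/mol in electronic energy between the minima at the two ends of the path at B3LYP-D3(BJ)/def2-SVP in the gas phase.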